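`CC(C)(c1cccc(Cl)c1)[C:8]#[CH:3].C[S:7][OH:1]>>CC(C)(c1cccc(Cl)c1)/[CH:8]=[CH:3]/[S@:7](C)=[O:1]`

`CC(C)(c1ncco1)[C:8]#[CH:3].C[S:7][OH:1]>>CC(C)(c1ncco1)/[CH:8]=[CH:3]/[S@@:7](C)=[O:1]`

The two reactions shown share their class: either one, taken from left to right as drawn, is a syn addition of a sulfenic acid to an alkyne over five centres, giving the vinyl sulfoxide.

The 3-chlorophenyl member and the oxazol-2-yl member differ in a single group: a six-membered carbon ring with a chlorine substituent in the one, and a five-membered ring holding nitrogen and oxygen, attached through the carbon between those two atoms, in the other. The left-hand side of each reaction holds two molecules, a terminal alkyne and a sulfenic acid. In the alkyne, C3 carries a hydrogen, and C8 carries a carbon bearing two methyl groups and the changed ring. In the acid, S7 carries a methyl group and O1, and O1 carries H1. The right-hand side of each reaction holds one molecule, the vinyl sulfoxide. In both reactions, that molecule has two bonds absent from the left-hand side, C8-H1 and C3-S7, and O1-H1 is gone. C8-C3 is a triple bond on the left-hand side and a double bond on the right-hand side, where the sulfur and the carbon bearing the two methyl groups stand trans across it. The sulfur-oxygen bond is drawn single on the left-hand side and double on the right-hand side. On each side, the changed group is bonded to the carbon bearing the two methyl groups, and that carbon is bonded to C8. The group thus sits on none of the atoms whose bonds change and next to none of them: one carbon lies between the group and C8.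

At neither level is a structure relaxed again: reactants and products stand as optimised at B3LYP-D3(BJ)/def2-SVP; gas phase and electronic energy are common to the four reaction energies; both reaction energies are defined alike: the difference between the separate, relaxed molecules of the two sides, with the left-hand side subtracted; lower means further towards the negative; at 1.0 kcal/mol or less apart, two reaction energies are too close to call.

For the reaction energy at B3LYP/def2-SVP the calculation returns -19.6 kcal/mol for the 3-chlorophenyl member and -20.9 kcal/mol for the oxazol-2-yl member: the oxazol-2-yl member is lower in reaction energy by 1.3 kcal/mol.

The reaction energies at B3LYP-D3(BJ)/def2-SVP are -26.5 kcal/mol (the 3-chlorophenyl member) and -27.6 kcal/mol (the oxazol-2-yl member); the two differ by 1.1 kcal/mol, with the oxazol-2-yl member the lower.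

The difference, the oxazol-2-yl member's reaction energy less the 3-chlorophenyl member's, is itself a reaction energy: that of a formal exchange, the oxazol-2-yl member's reaction run forwards and the 3-chlorophenyl member's run backwards.

From B3LYP/def2-SVP to B3LYP-D3(BJ)/def2-SVP, -6.9 kcal/mol is the shift of the 3-chlorophenyl member's reaction energy and -6.7 kcal/mol that of the oxazol-2-yl member's; the difference was -1.3 kcal/mol and becomes -1.1 kcal/mol: a change of 0.2 kcal/mol.

For 217 pairs from 172 reactions of the class, a reaction energy shifts by 6.9 kcal/mol in the median, a difference by 0.4 kcal/mol (sizes only); eight in ten differences change by 0.9 kcal/mol at most; ranking is possible at B3LYP/def2-SVP for 141 pairs: at B3LYP-D3(BJ)/def2-SVP the ranking comes out the same in 129, opposite in none, too close to call in 12; this pair is part of that count.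

Given a further pair from this class, the difference at B3LYP-D3(BJ)/def2-SVP can be put equal to the one at B3LYP/def2-SVP, a rule that is off by 0.9 kcal/mol or less eight times out of ten; the ranking is kept in 129 of 141 ranked pairs; one reaction energy alone shifts by 6.9 kcal/mol in the median, at least double the 0.4 kcal/mol of a difference; whether either level is right in itself, these counts do not say.

This pair's own difference changes by 0.2 kcal/mol between the two settings, within the rule's 0.9 kcal/mol; and the oxazol-2-yl member keeps the lower reaction energy from B3LYP/def2-SVP to B3LYP-D3(BJ)/def2-SVP.

How often such an estimate holds was counted on some computed cases of the class; for further cases it may hold less often.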